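The question is which bonds change in `CC(C)(C)[CH:6]=[N+:3]=[N-:4].CS[CH:1]=[CH2:2]>>CS[C@H:1]1[C@@H:6](C(C)(C)C)[N:3]=[N:4][CH2:2]1`, and what barrier that step has.

In `CC(C)(C)[CH:6]=[N+:3]=[N-:4]` a tert-butyl group and one hydrogen sit on C6. C6 is double-bonded to N3, and N3 is double-bonded to the end nitrogen N4; as drawn, N3 carries a positive formal charge and N4 a negative one. In `CS[CH:1]=[CH2:2]` a methylthio group and one hydrogen sit on C1, with the sulfur joined directly to that carbon, and C2 is a methylene end, double-bonded to C1. The step drawn here, read from left to right, is a 1,3-dipolar cycloaddition of a diazo compound to an alkene.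

The diazo compound brings three atoms to the step, C6, N3 and N4, and the alkene brings two, C1 and C2. Two bonds form. C6-C1 forms between the carbon with the tert-butyl group and the carbon with the methylthio group. N4-C2 forms between the end nitrogen and the methylene end. C6-N3 drops to a single bond, and C1-C2 drops to a single bond. N3-N4 is drawn as a double bond on both sides of the arrow. The tert-butyl group and the methylthio group are drawn unchanged from reactants to product, and no atom leaves. New in `CS[C@@H:1]1[CH2:2][N:4]=[N:3][C@@H:6]1C(C)(C)C` is a five-membered ring of C1, C6, N3, N4 and C2, uncharged as drawn: the ring holds a nitrogen-nitrogen double bond, C2 is a ring methylene, and the joined carbons C1 and C6 each bear one hydrogen and their group, both drawn as stereocentres.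

Counted from the separated molecules: electronic energies, gas phase, geometries from B3LYP-D3(BJ)/def2-SVP throughout. From B3LYP-D3(BJ)/def2-SVP to B3LYP-D3(BJ)/def2-TZVP this step's barrier goes from 14.0 kcal/mol to 17.5 kcal/mol: by +3.5 kcal/mol. Among the 633 steps of its class computed alike the median move is +2.9 kcal/mol; between +2.1 kcal/mol and +4.3 kcal/mol lie eight of ten: this step lies inside that span. For a next step of this class computed alike: add the class's median to the barrier at B3LYP-D3(BJ)/def2-SVP and allow for 1.4 kcal/mol: so near the sum came to the barrier at B3LYP-D3(BJ)/def2-TZVP in eight of ten or more of these steps. On this step itself 14.0 kcal/mol with the median added gives 16.9 kcal/mol, 0.6 kcal/mol from the 17.5 kcal/mol at B3LYP-D3(BJ)/def2-TZVP: within that allowance.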